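`C1C[C:4]([CH-:6][N+:9](C2CC2)=[CH2:2])=[C:3]([CH3:10])C1>>C1C/[C:4](=[CH:6]/[N:9](C2CC2)[CH3:2])[C:3](=[CH2:10])C1`

`c1coc([N+:9](=[CH2:2])[CH-:6][C:4]2=[C:3]([CH3:10])CCC2)c1>>c1coc([N:9]([CH3:2])/[CH:6]=[C:4]2/CCC[C:3]2=[CH2:10])c1`

The two reactions shown share their class: either one, taken from left to right as drawn, is a [1,6] shift of hydrogen from a methyl group, cis to the dipole on the far carbon of the vinyl group, to the methylene end of a vinyl azomethine ylide, giving an N-methyl-1-aminodiene.

The group on N9 is the single change between the two structures: a cyclopropyl ring in the cyclopropyl member, a 2-furyl ring in the 2-furyl member. On the left-hand side of each reaction stands the ylide. C2 is a methylene end double-bonded to N9, and N9 has the positive charge. C6 has the negative charge and links N9 to C4. C4 is double-bonded to C3 in a five-membered carbon ring, and C3 bears the methyl carbon C10, which holds H10. On the right-hand side stands the uncharged aminodiene: C2 is now a methyl group on N9, and C10 is a methylene group on the ring.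

Same bond changes in both members. H10-C2 forms and H10-C10 breaks. C10-C3 rises to a double bond, and so does C4-C6. C3-C4 drops to a single bond, and so does N9-C2. The changed group sits on N9 on both sides, so it is on an atom whose bond changes, and C2 is its next neighbour but one. H10-C10 is further off, at the other end of the chain through C6, C4 and C3.

At neither level is a structure relaxed again: reactants and products stand as optimised at B3LYP-D3(BJ)/def2-SVP; a reaction energy is, for both members, the difference between the reactant and the product, each at its lowest located minimum, left-hand side subtracted from right-hand side; what is compared throughout is the electronic reaction energy in the gas phase; reaction energies are ranked with their signs, the more negative being the lower, and not ranked at 1.0 kcal/mol or less apart.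

Taken at B3LYP-D3(BJ)/def2-SVP, the reaction energy is -21.6 kcal/mol in the cyclopropyl member's case and -27.4 kcal/mol in the 2-furyl member's; the difference comes to 5.8 kcal/mol, and the lower value belongs to the 2-furyl member.

For the reaction energy at ωB97M-V/def2-TZVP the calculation returns -27.1 kcal/mol for the cyclopropyl member and -32.4 kcal/mol for the 2-furyl member; the difference comes to 5.3 kcal/mol, and the lower value belongs to the 2-furyl member.

On paper, the 2-furyl member's reaction forwards and the cyclopropyl member's backwards add up to an exchange, whose energy is the 2-furyl member's reaction energy less the cyclopropyl member's.

The step from B3LYP-D3(BJ)/def2-SVP to ωB97M-V/def2-TZVP changes the reaction energy of the cyclopropyl member by -5.5 kcal/mol and that of the 2-furyl member by -5.0 kcal/mol; the difference was -5.8 kcal/mol and becomes -5.3 kcal/mol: a change of 0.5 kcal/mol.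

The count for this class covers 58 pairs built from 63 reactions: this change of level shifts a reaction energy by 4.7 kcal/mol and the difference within a pair by 0.6 kcal/mol, median sizes; in eight pairs out of ten the difference changes by at most 1.1 kcal/mol; of 51 pairs with a lower member at B3LYP-D3(BJ)/def2-SVP, that member is still the lower at ωB97M-V/def2-TZVP in 48, the other one in none, and the call is too close in 3; this pair is one of the pairs counted for the class.

Given a further pair from this class, the difference at ωB97M-V/def2-TZVP can be put equal to the one at B3LYP-D3(BJ)/def2-SVP, a rule that is off by 1.1 kcal/mol or less eight times out of ten; the lower member stays the lower in 48 of 51 pairs that can be ranked; one reaction energy alone shifts by 4.7 kcal/mol in the median, at least double the 0.6 kcal/mol of a difference; agreement between the two settings is counted; the accuracy of either level is a separate matter.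

Held against that rule, this pair's difference changes by 0.5 kcal/mol, within the rule's 1.1 kcal/mol; the ranking is the same both times: the 2-furyl member lies lower at B3LYP-D3(BJ)/def2-SVP and at ωB97M-V/def2-TZVP.

How often such an estimate holds was counted on some computed cases of the class; for further cases it may hold less often.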